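The drawn structures tell what sits on and next to the reacting atoms: `c1cc(-c2c(O)c(c3c(cc(O)c(c3o2)[C@H]([CH:7]=[CH2:9])c2cc(OC)c(O)cc2)O)=O)ccc1.[O-:2][N+:1]#[C:5]c1ccc(cc1)F>>[O:2]1[N:1]=[C:5](c2ccc(F)cc2)[CH2:9][C@H:7]1[C@@H](c1c(cc(c2c(=O)c(O)c(oc21)-c1ccccc1)O)O)c1cc(OC)c(cc1)O`. In the substrate, C9 is a terminal carbon that bears two hydrogens and is doubly bonded to C7. C7 bears one hydrogen and is joined to a stereocentre. That stereocentre carries two ring substituents: a phenyl ring with a hydroxy group and a methoxy group, and a fused two-ring system with hydroxy groups, a ring carbonyl and a phenyl group. In the fluorophenyl nitrile oxide, C5 bears a phenyl ring with fluorine para to C5, and C5 is triply bonded to N1. N1 has a formal positive charge and O2 a formal negative one.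

In kind, the step is a cycloaddition of a nitrile oxide to a terminal alkene.

Which bonds change as drawn? C9-C5 forms and C7-O2 forms, while none is drawn as breaking. C9-C7 drops to a single bond. C5-N1 is triple in the reactant and double in the product. The product holds a new five-membered ring with one nitrogen and one oxygen in it.

How long are the two new bonds at the transition state? The optimised structure shows C9-C5 measuring 2.18 Å and C7-O2 at 2.31 Å in the transition structure. The finished ring, for comparison, has a C9-C5 length of 1.51 Å in the path's last minimum and C7-O2 at 1.44 Å at the product end.

How far has each bond changed in that structure? In what comes next, bond orders (Wiberg) and charges were computed with GFN2-xTB. The two new bonds show a C9-C5 bond order of 0.27 at the saddle point and a C7-O2 bond order of 0.18. The bonds that the partners bring along show a C9-C7 bond order of 1.69, a C5-N1 bond order of 2.04 and an N1-O2 bond order of 1.39.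

Does either partner hand electrons to the other in that structure, and which one? The substrate has given up electron density at the saddle point, and the fluorophenyl nitrile oxide has taken up electron density at the saddle point.

How high does the step climb, and where does it finish in energy?

Behind the coordinates and energies stands a neural network potential named OrbMol v2. The potential aims to copy ωB97M-V with def2-TZVPD. A small network taught on like steps at the potential's target DFT level corrected both geometries and energies. Here barriers are counted from the partners' complex, in gas-phase electronic energy. The computation finds a 21.2 kcal/mol barrier. For the whole step it has a -43.2 kcal/mol reaction energy, from start to end of the path. The barrier is counted from one arrangement and conformer of the partners, and a lower one is not ruled out.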